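I start with the drawn structures. The cyanomethyl member is `C[C:5]#[N+:3][N-:1]c1ccccc1.N#CC[CH:2]=[CH2:8]>>C[C:5]1=[N:3][N:1](c2ccccc2)[CH2:8][C@H:2]1CC#N`. The methyl member is `C[C:5]#[N+:3][N-:1]c1ccccc1.C[CH:2]=[CH2:8]>>C[C:5]1=[N:3][N:1](c2ccccc2)[CH2:8][C@H:2]1C`. The partner that carries the phenyl ring is the same in both: `C[C:5]#[N+:3][N-:1]c1ccccc1`. I read it atom by atom. The phenyl ring sits on N1. N1 is joined to N3, and N3 is joined to C5. C5 carries a methyl group of its own, in both members. N3 bears the plus charge as drawn, and N1 bears the minus charge.

Now the other partner. C2 and C8 share the double bond. C8 is a bare methylene end, in both members. C2 carries one hydrogen and the group that varies. That group is the only difference: cyanomethyl in one member, methyl in the other.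

Next, the bonds. C5-C2 forms. N1-C8 forms. C2-C8 drops to a single bond. C5-N3 is drawn triple on the left and double on the right. The product holds a five-membered ring. I commit to this placing: the varied group stands directly on C2, an atom that gains a bond.

The open questions are clear to me. What does this one group do to the barrier? What happens at C5-C2, right beside the group? What happens at N1-C8, at the other end of the double bond? Where does the step end?

I take the barrier now. Unless something else is named, an energy here is an electronic energy at ωB97M-V/def2-TZVP on geometries from B3LYP-D3(BJ)/def2-SVP in the gas phase and a barrier is counted from the separated molecules. In this pair, from the methyl member to the cyanomethyl member the barrier in electronic energy above the separated molecules at ωB97M-V/def2-TZVP//B3LYP-D3(BJ)/def2-SVP in the gas phase goes down by 1.3 kcal/mol, from 6.8 kcal/mol to 5.5 kcal/mol.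

Now I look at each transition state, and I need a measure for the bonds. Bond orders are Wiberg bond orders in the IAO basis, at B3LYP-D3(BJ)/def2-SVP. Where does the saddle point sit on the path? The transition state is early in both members.

The group stands on C2. The bond to ask about next is C5-C2. How far has it come in each member? Then N1-C8, at the methylene end: how far has that one come? And how evenly do the two new bonds share the change? The two members are about the same in the mean share of their change in bond order that the two forming bonds have made, the share of its change in bond order that C5-C2 has made, the share of its change in bond order that N1-C8 has made and the synchronicity, all at the transition state.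

That leaves the end of the step, the finished ring in each member. The reaction energy in electronic energy between the separate, relaxed molecules of the two sides at ωB97M-V/def2-TZVP//B3LYP-D3(BJ)/def2-SVP in the gas phase for the methyl member, -68.3 kcal/mol, and that for the cyanomethyl member, -68.6 kcal/mol, are about the same.

I have one pair of barriers still to read, taken on the energies of the geometries themselves. The barrier in electronic energy above the separated molecules at B3LYP-D3(BJ)/def2-SVP in the gas phase for the methyl member, 3.4 kcal/mol, is higher than that for the cyanomethyl member, 1.4 kcal/mol.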